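Look at the reactant, `N/[C:2](=N/O)[C:8](=[O:6])[NH2:4]`, and start with what sits where. You have two carbons, C2 and C8, joined by a single bond. C8 is the carbon of a primary amide: it carries a double bond to O6 and a single bond to the amino nitrogen N4. C2 carries an amino group of its own and, through a double bond, the nitrogen of an oxime group, whose oxygen bears a hydrogen. And the other side of the arrow? The whole step is drawn as `N/[C:2](=N/O)[C:8](=[O:6])[NH2:4]>>[O+:6]#[C-:8].N[C:2](=NO)[NH2:4]`. Steps of two public data sets, computed anew, with the same pattern of forming, breaking and order-changing bonds between the same elements make up its class.

So what has to change between the labelled atoms? Follow N4 through the drawing. It is bonded to C8 on the left and to C2 on the right, so C2-N4 forms and C8-N4 breaks. C8-C2 breaks as well, and C8 and O6 stand apart from the rest as a molecule of their own. What happens to the bond between those two? C8-O6 rises to a triple bond, drawn with a positive formal charge on O6 and a negative one on C8: this is carbon monoxide, `[C-:8]#[O+:6]`. What do you find at C2 in the other product, `N[C:2]([NH2:4])=NO`? It now bears two amino groups, one of them N4 with both its hydrogens, next to the oxime nitrogen it held from the start. At the saddle point C2, C8 and N4 make up a three-membered ring, and C8-O6 lies outside that ring.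

Electronic energies in the gas phase, barriers from the minimum at the reactant end of the path; both levels on geometries from B3LYP-D3(BJ)/def2-SVP. This step's barrier reads 89.1 kcal/mol at M06-2X/def2-TZVP and 89.1 kcal/mol at ωB97M-V/def2-TZVP, a move by 0.0 kcal/mol. The class's own record, 58 steps computed alike: a median move of +0.1 kcal/mol, eight of ten from -0.9 kcal/mol to +0.8 kcal/mol: this step lies inside that span. A small median move, +0.1 kcal/mol: what counts on a next step of this class computed alike is the allowance, 1.0 kcal/mol around the barrier at M06-2X/def2-TZVP with the median added: it held in eight of ten or more of these steps. On this step itself 89.1 kcal/mol with the median added gives 89.2 kcal/mol, 0.1 kcal/mol from the 89.1 kcal/mol at ωB97M-V/def2-TZVP: within that allowance; with nothing added the two barriers lie 0.0 kcal/mol apart; this step is itself among the 58 steps counted.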